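Look at what sits on the reacting atoms in this reaction: `CC[C:1](C)=[N+:7]=[N-:4].C[C:3](C)=[S:5]>>CC[C@@:1]1(C)[N:7]=[N:4][C:3](C)(C)[S:5]1`. Start on the left, with the diazo compound. What does C1 bear? It bears a methyl group and an ethyl group, and it has no hydrogen. The methylene of that ethyl group is therefore the nearest carbon on that side that is attached to a hydrogen, and the methyl group on C1 is the other. C1 is joined by a double bond to N7, and N7 by a double bond to N4. The chain ends at N4, which has no further substituent. What about the formal charges? As drawn, N7 has a plus and N4 a minus. Now turn to the second molecule. C3 bears two methyl groups and no hydrogen, and it is joined by a double bond to S5, a terminal sulfur with no further substituent. You therefore have two reacting carbons, and each of them bears two alkyl groups.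

The step drawn here, read from left to right, is a 1,3-dipolar cycloaddition of a diazo compound to a thiocarbonyl group.

Which atoms meet? Follow the labels. C1-S5 forms, so the carbon end of the diazo chain is joined to the sulfur. N4-C3 forms, so the nitrogen end of the chain is joined to the carbon of the thiocarbonyl group. That makes two new bonds, and no atom leaves. What becomes of the bonds that were already there? C1-N7 drops to a single bond, and S5-C3 drops to a single bond. Between N7 and N4 the product is drawn with a double bond, and the formal charges are gone.

What does the product look like? It is a ring of five atoms as drawn, running C1, N7, N4, C3, S5 and back to C1. C1 now bears its methyl and ethyl groups, N7 and S5, and the product is drawn with a defined configuration at that carbon. C3 bears its two methyl groups, N4 and S5. At the saddle point, the reacting atoms form a ring of five atoms. How far have the two forming bonds come by then?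

A bond's progress is the share made of its change in Wiberg bond order from end to end of the path; the energies, electronic, in the gas phase, at B3LYP-D3(BJ)/def2-SVP, count from the complex of the two partners. 4.5 kcal/mol is the barrier, -25.7 kcal/mol the reaction energy. The saddle point in numbers: C1-S5 2.54 Å (bond order 0.27) and N4-C3 2.24 Å (bond order 0.29). 27%: so far, on the mean, the two forming bonds have come at the saddle point; over 56 steps of the class, computed alike, the median is 32%, and the middle eight tenths run from 27% to 37%: this step lies at the lower edge of that span, within a point of its end. Up to a reaction energy of -22.0 kcal/mol, their median, these steps make up the more downhill half, with saddle points at a median of 28%; the other half at 36%: in this class the bonds have come less far at the saddle points of the more downhill steps; this step is of the more downhill half. Three classes, computed alike and ordered by their median reaction energies, each with that median and, behind it, the median of how far the bonds have come at its saddle points: 156 steps of the kind a 1,3-dipolar cycloaddition of an azide to an alkyne: -66.5 kcal/mol, 22%; this step's own class, 56 steps: -22.0 kcal/mol, 32%; 77 steps of the kind a 1,3-dipolar cycloaddition of nitrous oxide to an alkene: +0.9 kcal/mol, 42%. Within 5 points of the median of this step's class: there lie eight of ten or more of its steps, and so much a next step of the class has to allow for; less far the more downhill that next step is. With the geometries unchanged, a better level, ωB97M-V/def2-TZVP, gives this step a reaction energy of -34.2 kcal/mol. At ωB97M-V/def2-TZVP the median reaction energy for this step's class would be about -30 kcal/mol in place of -22.0 kcal/mol. At ωB97M-V/def2-TZVP the median reaction energy for the 1,3-dipolar cycloaddition of nitrous oxide to an alkene would be about -5 kcal/mol in place of +0.9 kcal/mol, so over half of the steps counted for it are downhill, not uphill.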